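Start at the bench drawing, with the reaction as written for the first member: `O=C1CC[N+:8](=[CH2:5])[N-:9]1.Fc1c(F)c(F)c([C:7]#[CH:4])c(F)c1F>>O=C1CC[N:8]2[CH2:5][CH:4]=[C:7](c3c(F)c(F)c(F)c(F)c3F)[N:9]12`. The five-membered ring `O=C1CC[N+:8](=[CH2:5])[N-:9]1` carries a methylene end, C5, on the positively charged N8, and the negatively charged N9 sits right beside N8. The carbonyl group sits on the other side of N9. The alkyne partner `Fc1c(F)c(F)c([C:7]#[CH:4])c(F)c1F` has a bare terminal carbon, C4, and an inner carbon, C7, that holds the pentafluorophenyl group. Two bonds must form, C5-C4 and N9-C7. C5-N8 drops to a single bond, and the alkyne carbons end up joined by a double bond. The product `O=C1CCN2CC=C(c3c(F)c(F)c(F)c(F)c3F)N12` holds a new five-membered ring fused to the old one.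

The second member swaps only the group on C7, and its alkyne is `c1cc([C:7]#[CH:4])ccn1`. That puts the one change directly on an atom that gains a bond, with C4 next door.

The forecaster reasoned that the filled orbital of the ring partner would push into the empty orbital of the alkyne. It expected a stronger pull from the aryl group to lower that empty orbital and with it the barrier. The forecaster judged that five fluorines would pull harder than one ring nitrogen. The forecaster thought the two fluorines nearest C7 would take back part of that advantage. The forecaster concluded that the pentafluorophenyl member should have the lower barrier, and it guessed a figure for the gap.

Unless something else is named, barriers are counted from the separated molecules and given in electronic energy, in the gas phase, at ωB97M-V/def2-TZVP//B3LYP-D3(BJ)/def2-SVP. The blind forecast that the pentafluorophenyl member would have the lower barrier holds: the barrier in electronic energy above the separated molecules at ωB97M-V/def2-TZVP//B3LYP-D3(BJ)/def2-SVP in the gas phase for the 4-pyridyl member, 8.8 kcal/mol, is higher than that for the pentafluorophenyl member, 4.8 kcal/mol. On the size of the gap, the blind forecast of 1.5 kcal/mol for the gap by which the pentafluorophenyl member would lie below the other, both barriers taken in electronic energy above the separated molecules at ωB97M-V/def2-TZVP//B3LYP-D3(BJ)/def2-SVP in the gas phase, came out 2.5 kcal/mol too small. In the calculation itself, the barrier in electronic energy above the separated molecules at ωB97M-V/def2-TZVP//B3LYP-D3(BJ)/def2-SVP in the gas phase of the 4-pyridyl member lies 4.0 kcal/mol above that of the pentafluorophenyl member.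

Now for the transition states, looking at the two new bonds in each member. By bond order is meant the Wiberg bond order in the IAO basis, at B3LYP-D3(BJ)/def2-SVP. The optimised structures have 2.10 Å for C5-C4 and 2.56 Å for N9-C7 at the transition state of the pentafluorophenyl member, against 2.11 Å for C5-C4 and 2.53 Å for N9-C7 at the transition state of the 4-pyridyl member. The two members are about the same in the C5-C4 distance, the share of its change in bond order that C5-C4 has made and the share of its change in bond order that N9-C7 has made, all at the transition state. Within each member, the two new bonds can be compared with each other. At the transition state of the pentafluorophenyl member, C5-C4 is further along than N9-C7. At the transition state of the 4-pyridyl member, N9-C7 is less advanced than C5-C4. As for the place on the path, the transition state is early in both members.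

Then comes the product end of the step, where both new rings are closed. There, the reaction energy in electronic energy between the separate, relaxed molecules of the two sides at ωB97M-V/def2-TZVP//B3LYP-D3(BJ)/def2-SVP in the gas phase for the pentafluorophenyl member, -59.0 kcal/mol, and that for the 4-pyridyl member, -58.3 kcal/mol, are about the same. For a final look at the two barriers, the barrier in electronic energy above the separated molecules at B3LYP-D3(BJ)/def2-SVP in the gas phase for the 4-pyridyl member, 2.8 kcal/mol, is higher than that for the pentafluorophenyl member, -1.8 kcal/mol.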